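The forecaster thought first of what the ring would have to give up. The reactant `[n:7]1[c:8]([OH:6])[cH:1][cH:3][nH:4]1` is a five-membered ring that carries a hydroxyl group on C8; the product `[N:7]([OH:6])=[C:8]=[CH:1][CH:3]=[NH:4]` is an open chain. N7-N4 breaks, O6-C8 breaks, and O6-N7 forms, so the hydroxyl group moves from carbon to the neighbouring nitrogen while the ring opens.

The forecaster reasoned that the stabilisation of the ring would be destroyed on the way to the saddle point. It reasoned that the lone pair on N7 would be engaged by the incoming oxygen, so that it could give no push to expel N4. The forecaster judged the hydroxyl group a poor migrating group. It thought the open chain would be much less stable than the ring, and it inferred that the transition state should look like the product. On the geometry the forecaster expected a stretched carbon-oxygen bond and a nitrogen-oxygen bond that would be largely made. The barrier was expected to be very high.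

What has to be known before any of this can be weighed? The geometry at the saddle point comes before everything else. The calculation gives O6-N7 at 1.60 Å and O6-C8 at 1.65 Å and N7-N4 at 3.44 Å at the transition state. What are these distances to be held against? At the two ends of the path the calculation gives O6-C8 at 1.35 Å at the reactant end of the path and N7-N4 at 1.35 Å, and for the new bond O6-N7 at 1.39 Å at the product end of the path.

Distances alone do not say how much bonding is left, and a second measure is needed; by bond order is meant the Wiberg bond order in the IAO basis, by charge the IAO charge. The calculation finds an O6-N7 bond order of 0.79 at the transition state and an O6-C8 bond order of 0.56, and beside them an N7-N4 bond order of 0.04. How far has each bond gone? According to the calculation, N7-N4 has made 98% of its change in bond order, and O6-N7 has made 77% of its change in bond order. For the third bond, O6-C8 has made 52% of its change in bond order. As for the whole set, the three forming and breaking bonds have made 76% of their change in bond order on average.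

Does all of this happen in one sweep? The calculation says that the path runs in two stages through a single transition state, with no minimum between them. On the sequence, along the path N7-N4 changes before O6-N7, and along the path N7-N4 changes before O6-C8. Which motion then carries the molecule across the top? The saddle point has a single imaginary frequency of 453i cm-1, and in it O6-C8 makes up 92% of the stretching of the three forming and breaking bonds in the imaginary mode.

Where does the charge go while the ring opens? The calculation puts N4 with a charge of -0.11 e at the reactant end of the path and then N4 with a charge of -0.47 e at the transition state.

Only now does the height matter. A convention comes before the number: energies are given in electronic energy at B3LYP-D3(BJ)/def2-SVP in the gas phase, unless something else is named, and a barrier is counted from the minimum at the reactant end of the path. The calculation gives a barrier of 115.0 kcal/mol in electronic energy above the minimum at the reactant end of the path at B3LYP-D3(BJ)/def2-SVP in the gas phase. For the chain against the ring it gives a reaction energy of 68.9 kcal/mol in electronic energy between the minima at the two ends of the path at B3LYP-D3(BJ)/def2-SVP in the gas phase.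

That leaves the guesses, one at a time. On the height: the blind forecast of 78.0 kcal/mol for the barrier in electronic energy above the minimum at the reactant end of the path at B3LYP-D3(BJ)/def2-SVP in the gas phase came out 37.0 kcal/mol too low. On the place of the saddle point along the path: the blind forecast that the transition state would be late holds: the transition state is late. On the forming bond: the blind forecast of 1.75 Å for O6-N7 at the transition state came out 0.15 Å too long, which counts as a hit. On the breaking bond to carbon: the forecast of 1.85 Å for O6-C8 came out 0.20 Å too long.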